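`[CH:5]#[N+:9][NH-:4].COC[CH:6]=[C:1](C)C`

One change between the two structures: the group on C6. `COC[CH:6]=[C:1](C)C` carries a methoxymethyl group there, `C[C:1](C)=[CH:6]OC(F)(F)F` a trifluoromethoxy group. C1 keeps its two methyl groups in both, and the partner in both is `[CH:5]#[N+:9][NH-:4]`, with C5 at one end, N9 in the middle and N4 at the other end. The methoxymethyl group is tied to C6 through its methylene carbon, the trifluoromethoxy group through its oxygen.

The reaction as drawn for the methoxymethyl member: `[CH:5]#[N+:9][NH-:4].COC[CH:6]=[C:1](C)C>>COC[C@@H:6]1[CH:5]=[N:9][NH:4][C:1]1(C)C`. Two bonds form, C5-C6 and N4-C1, while C6-C1 drops to a single bond and C5-N9 drops from a triple to a double bond. A ring of five atoms closes through C1, C6, C5, N9 and N4. The trifluoromethoxy member is drawn the same way. So the varied group sits on a reacting atom: C6 takes on the new bond C5-C6, and C1, next door, takes on the new bond N4-C1.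

Open questions. How high is the barrier in each member? Does the swap touch C5-C6, the bond at the group's own atom? Does it touch N4-C1, one atom further off? And where does the step end in each case?

Barrier comes first. Convention for everything below: unless something else is named, barriers are counted from the separated molecules and given in electronic energy, in the gas phase, at ωB97M-V/def2-TZVP//B3LYP-D3(BJ)/def2-SVP. Going from the methoxymethyl member to the trifluoromethoxy member raises the barrier in electronic energy above the separated molecules at ωB97M-V/def2-TZVP//B3LYP-D3(BJ)/def2-SVP in the gas phase by 1.6 kcal/mol, from 9.6 kcal/mol to 11.2 kcal/mol.

Now the transition states, one bond at a time. The bond to look at now is C5-C6, with the group on its C6 end, and N4-C1 has to stand beside it. The optimised structures have lengths of 2.27 Å for C5-C6 and 2.47 Å for N4-C1 at the transition state of the methoxymethyl member, against lengths of 2.25 Å for C5-C6 and 2.42 Å for N4-C1 at the transition state of the trifluoromethoxy member. A note before going on: bond orders are Wiberg bond orders in the IAO basis, at B3LYP-D3(BJ)/def2-SVP. How far has each bond come at that point? The two members are about the same in the C5-C6 distance, the share of its change in bond order that C5-C6 has made and the share of its change in bond order that N4-C1 has made, all at the transition state. And where on the path do the two transition states sit? The transition state is early in both members.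

What differs is the distance at C1, next to the atom with the group. N4-C1 at the transition state of the trifluoromethoxy member, 2.42 Å, is shorter than that bond at the transition state of the methoxymethyl member, 2.47 Å.

Both members end in a ring of five atoms, `COC[C@@H]1C=NNC1(C)C` and `CC1(C)NN=C[C@H]1OC(F)(F)F`. The reaction energy in electronic energy between the separate, relaxed molecules of the two sides at ωB97M-V/def2-TZVP//B3LYP-D3(BJ)/def2-SVP in the gas phase for the methoxymethyl member, -70.0 kcal/mol, is lower than that for the trifluoromethoxy member, -67.1 kcal/mol.

One pair of barriers still to write down: the barrier in electronic energy above the separated molecules at B3LYP-D3(BJ)/def2-SVP in the gas phase for the methoxymethyl member, 5.5 kcal/mol, is lower than that for the trifluoromethoxy member, 7.9 kcal/mol.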